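A: Start at the reactant end, with every bond as drawn. The molecule is `C=[CH:3]/[CH:5]=[CH:7]\[NH2:8]`, a chain of four carbons with an amino group on C7. The products are `[H][H]` and `[H]/[N:8]=[CH:7]/[CH:5]=[C:3]=C`.

B: Then let us name what must happen. H3 sits on C3 and H8 sits on N8. The two hydrogens end up joined to each other.

A: Yes. C3-H3 breaks, N8-H8 breaks, and H8-H3 forms. The chain between the two sites has to be redrawn as well. C5-C3 rises to a double bond, C7-C5 drops to a single bond, and N8-C7 rises to a double bond.

B: The atoms involved are H3, C3, C5, C7, N8 and H8. That closes a loop.

A: At the transition state the reacting atoms form a ring of six atoms.

B: Then my questions. Where on the path does the transition state lie? How high is it? And do the two bonds to hydrogen give way jointly or in sequence?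

A: Two conventions are needed for that. For the energies, energies are given in electronic energy at B3LYP-D3(BJ)/def2-SVP in the gas phase, unless something else is named, and a barrier is counted from the minimum at the reactant end of the path. For the bonding, the bond orders are of Wiberg's kind, in the IAO basis and the charges are IAO charges.

B: Good. Take a point close to the start of the stretch. I want to know how close the two hydrogens stand to each other there, and what the bonds holding them look like.

A: 4% into the stretch of the path in which the bonds change, the electronic energy at B3LYP-D3(BJ)/def2-SVP in the gas phase stands at 28.1 kcal/mol above the minimum at the reactant end of the path; H8-H3 is 1.48 Å long (bond order 0.04), C3-H3 is 1.23 Å long (0.86), N8-H8 is 1.05 Å long (0.85).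

B: Next I would look near the top of the profile. The thing to watch is the pair of hydrogens again, and the distances from each of them to its old partner.

A: 51% into that stretch the energy stands at 70.8 kcal/mol; H8-H3 is 0.88 Å long (bond order 0.63), C3-H3 is 1.75 Å long (0.22), N8-H8 is 1.55 Å long (0.27).

B: Is that point the saddle itself?

A: It stands beside it: the transition state comes at 47% of the stretch of the path in which the bonds change.

B: And how does that location read when one goes by the progress of the bonds?

A: On that count, judged by how far the bond changes have come, the transition state is late.

B: Now the height.

A: From the path's own profile comes a barrier of 71.0 kcal/mol in electronic energy above the minimum at the reactant end of the path at B3LYP-D3(BJ)/def2-SVP in the gas phase.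

B: Is there a second opinion on the same geometries?

A: There is, and it amounts to a barrier of 75.0 kcal/mol in electronic energy above the minimum at the reactant end of the path at ωB97M-V/def2-TZVP//B3LYP-D3(BJ)/def2-SVP in the gas phase.

B: That leaves my last question, on the two bonds to hydrogen that are given up.

A: The computed bond orders settle it: along the path C3-H3 and N8-H8 change together.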